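`c1ccc([CH:4]=[N+:9]=[N-:1])cc1.N#CC[C:3]#[CH:2]>>N#CC[C:3]1=[CH:2][C@H:4](c2ccccc2)[N:9]=[N:1]1`

`CC(C)(C)[CH:4]=[N+:9]=[N-:1].N#CC[C:3]#[CH:2]>>CC(C)(C)[C@@H:4]1[N:9]=[N:1][C:3](CC#N)=[CH:2]1`

As drawn, from left to right, either reaction is a 1,3-dipolar cycloaddition of a diazo compound to an alkyne.

A single group separates the two reactions: the phenyl member carries a phenyl group on C4, and the tert-butyl member carries a tert-butyl group at that position. In each member this group is attached directly to C4, a reacting atom that gains a bond, and C4 also bears one hydrogen. Each diazo compound holds a chain of three atoms, C4, N9 and N1, with a formal positive charge on N9 and a formal negative charge on N1. The partner is the same in both members: a terminal alkyne in which C2 bears a hydrogen and C3 bears a methylene group, which in turn bears a cyano group. Two bonds form, C4-C2 and N1-C3. No bond breaks outright: C4-N9 drops to a single bond, and C2-C3, a triple bond in the alkyne, drops to a double bond. Each product is a neutral five-membered ring of C4, N9, N1, C3 and C2, with a double bond between N9 and N1. In that ring, C4 bears its hydrogen and the phenyl or tert-butyl group, and C3 bears the side chain that ends in the cyano group.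

The zero of both barriers is the separated molecules; the geometries come from B3LYP-D3(BJ)/def2-SVP for both levels; no lower barrier is named where the two lie within 1.0 kcal/mol; every barrier below is an electronic energy in the gas phase.

The phenyl member comes to a barrier of 16.1 kcal/mol at M06-2X/def2-TZVP, the tert-butyl member to one of 12.6 kcal/mol; the gap is 3.5 kcal/mol, and the lower barrier is the tert-butyl member's.

At ωB97M-V/def2-TZVP, the phenyl member has a barrier of 14.2 kcal/mol and the tert-butyl member one of 11.2 kcal/mol: the two lie 3.0 kcal/mol apart, and the tert-butyl member has the lower barrier.

The phenyl member's barrier moves by -1.9 kcal/mol from M06-2X/def2-TZVP to ωB97M-V/def2-TZVP, the tert-butyl member's by -1.4 kcal/mol: the gap (the tert-butyl member's barrier less the phenyl member's) goes from -3.5 kcal/mol to -3.0 kcal/mol and so moves by 0.5 kcal/mol.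

Among 329 counted pairs that 315 reactions of the class form, a single barrier moves by a median of 1.7 kcal/mol, the gap of a pair by a median of 0.2 kcal/mol, signs left aside; eight of ten gaps keep within 0.5 kcal/mol; where the gap is called at M06-2X/def2-TZVP, in 252 pairs, the order holds at ωB97M-V/def2-TZVP in 239, turns in none and is too close to call in 13; the count holds this pair too.

Should a further pair of this class come up, the gap at M06-2X/def2-TZVP stands for the gap at ωB97M-V/def2-TZVP, give or take 0.5 kcal/mol in eight cases of ten; against a gap's 0.2 kcal/mol, a barrier's own median move is 1.7 kcal/mol: twice as much or more; how true either level is lies outside these numbers.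

This pair's gap moves by 0.5 kcal/mol, within the 0.5 kcal/mol that eight of ten keep; the pair's order holds: the tert-butyl member has the lower barrier at M06-2X/def2-TZVP and at ωB97M-V/def2-TZVP.

How often such an estimate holds was counted on some computed cases of the class; for further cases it may hold less often.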